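Look first at the groups on the reacting atoms in this reaction: `C1[C@H](O[C@H](O1)[CH2:7]O)Cn1c(=O)[nH]c(c(n1)C)=O.c1cccc2c1C([N:1](C2=O)[O:8])=O>>[C@H]1(CO[C@@H](O1)[CH:7]O)Cn1c([nH]c(c(n1)C)=O)=O.O=C1[N:1](C(c2ccccc12)=O)[OH:8]`. You can see that C7 carries a hydroxyl group and H7, and that it is bonded to a ring carbon standing between the two oxygens of a five-membered ring. In the other partner, O8 sits on N1, and N1 stands between the two carbonyl groups of the imide.

The reaction is a hydrogen atom transfer to the phthalimide N-oxyl radical.

Which bonds have to change? C7-H7 breaks and H7-O8 forms.

What would you expect from the structures alone? The forecaster was shown the drawings, the bonds that change, the method and the questions, but no number. The forecaster reasoned that the new H7-O8 bond would be fairly weak, because delocalisation onto nitrogen should stabilise the oxyl radical. The forecaster argued that the lone pair of the hydroxyl oxygen would weaken C7-H7 but leave it somewhat stronger than the bond being made. The step should therefore be uphill, and the transition state should be somewhat product-like. At that transition state C7-H7 should be stretched, while H7-O8 should be fairly short. The forecaster reasoned that the electrophilic oxyl radical would meet a hydridic C7-H7 bond, and that this polar character should lower the barrier somewhat. Loss of zero-point energy should lower it a little further, and the tightening of soft modes should add back only a little.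

So how long are the two bonds at the saddle point? The saddle point shows lengths of 1.28 Å for H7-O8 and 1.28 Å for C7-H7. Set beside these, the optimised structures have C7-H7 measuring 1.09 Å at the start of the path and an H7-O8 distance of 0.98 Å at the path's product end.

The blind guess of 1.21 Å for H7-O8 in the transition structure is 0.07 Å shorter than the calculated value.

The guess of 1.32 Å for C7-H7 is 0.04 Å longer than the calculated value.

What about the bond from O8 to N1? The calculation gives an N1-O8 separation of 1.25 Å at the path's reactant end, an N1-O8 distance of 1.33 Å at the saddle point and an N1-O8 distance of 1.37 Å at the end of the path.

Now, how high is the climb? For the energies, gas-phase free energy (298 K and 1 atm, low modes after Grimme) is meant, measured from the complex of the two partners.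

The energies and geometries were produced by OrbMol v2, a neural network potential. The potential imitates ωB97M-V with def2-TZVPD. A small network taught on related steps at the potential's target DFT level corrected the electronic energies.

For this step you get a barrier that comes to 22.2 kcal/mol. Only one starting arrangement and conformer of the partners was followed.

The blind forecast of 14.0 kcal/mol for the barrier lies 8.2 kcal/mol under the calculated value.

And where do the products lie? The calculation assigns the step an energy of reaction of 7.2 kcal/mol from start to end of the path, where the products lie together as one complex. The drawing leaves out a hydrogen bond from a hydroxyl hydrogen that stays on its atom to a carbonyl oxygen (two bonds from N1), present at all three points. Not drawn is a hydrogen bond at the end, from the former H7 to a bridging oxygen (two bonds from C7). The thermal terms stem from the uncorrected potential.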